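One bond has to be made and one broken in the step `C=[CH:9][C:7]1(C)[N:5]=[C:1]1N(C)C>>C=[CH:9][C:1]1(N(C)C)[N:5]=[C:7]1C`: C1-C9 forms and C7-C9 breaks. Steps of two public data sets, computed anew, with the same pattern of forming, breaking and order-changing bonds between the same elements make up its class. The reactant is an azirine, a three-membered ring of C1, N5 and C7, with a double bond between C1 and N5 and a single bond between C7 and N5. The two ring carbons are joined by a single bond, and that bond stands in the product as well. C1, the doubly bonded ring carbon, bears a dimethylamino group through its nitrogen and no hydrogen. C7, the saturated ring carbon, bears a methyl group and a vinyl group, and the vinyl group is attached through C9. C9 is the inner carbon of that vinyl group: it carries one hydrogen and a double bond to an unlabelled methylene end, and neither of these changes in the step. N5 carries nothing beyond its two ring bonds. Neither structure has a formal charge, and reactant and product are isomers. In the ring, C7-N5 rises to a double bond and C1-N5 drops to a single bond. What is new in the product is an azirine with its double bond on the side of C7: C1 is now a saturated ring carbon bearing the dimethylamino group and the vinyl group, and C7 bears the methyl group alone beyond its ring bonds. Gas phase, electronic energies, barriers from the minimum at the reactant end of the path; the geometries come from B3LYP-D3(BJ)/def2-SVP. The barrier of this step: 87.3 kcal/mol at B3LYP/def2-SVP; 86.3 kcal/mol at B3LYP-D3(BJ)/def2-SVP; the move, -1.0 kcal/mol. In its class, 135 steps computed alike, the same change comes to -0.6 kcal/mol in the median and to between -1.4 kcal/mol and +0.3 kcal/mol in eight of ten: this step lies inside that span. In eight of ten or more of these steps the class's median, added to the barrier at B3LYP/def2-SVP, gave the barrier at B3LYP-D3(BJ)/def2-SVP to within 0.9 kcal/mol: on a next step of the class computed alike allow for that much. For this step the sum is 86.7 kcal/mol and the barrier at B3LYP-D3(BJ)/def2-SVP 86.3 kcal/mol: 0.4 kcal/mol apart, within the allowance; taken as it is, the barrier at B3LYP/def2-SVP misses that at B3LYP-D3(BJ)/def2-SVP by 1.0 kcal/mol; this step is itself among the 135 steps counted.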